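`C[S:7][O:2][C@H:9](c1c(F)c(F)c(F)c(F)c1F)[C:6]#[CH:3]`

The ring of atoms in which the bonds change has five members: S7, O2, C9, C6 and C3. The step as drawn: `C[S:7][O:2][C@H:9](c1c(F)c(F)c(F)c(F)c1F)[C:6]#[CH:3]>>C[S@@:7]([CH:3]=[C:6]=[CH:9]c1c(F)c(F)c(F)c(F)c1F)=[O:2]`. The step drawn here, read from left to right, is a [2,3]-sigmatropic rearrangement of a propargylic sulfenate to an allenyl sulfoxide. Notes for my later self, left side: each side is one molecule, and the two are isomers. The left-hand molecule is the sulfenate, an open chain running from the methyl group on S7 through O2 to C9, then along the alkyne C6 and C3. C9 is drawn as a stereocentre and carries one hydrogen and a pentafluorophenyl ring, with a fluorine on each of the five free ring carbons. C3 is the terminal alkyne carbon and carries one hydrogen. The right-hand molecule is the sulfoxide, whose sulfur S7 is bonded to C3 and carries the methyl group and the oxygen O2. Its carbon chain is now an allene, with C6 as the central carbon between C3 and C9. New on the product side is C3-S7, which joins sulfur to the carbon that was the alkyne terminus. Gone is C9-O2, the single bond that held the oxygen on the carbon bearing the fluorinated ring. O2-S7 rises to a double bond, and C6-C9 rises to a double bond. C3-C6 is a triple bond on the left and a double bond on the right. On the right, the drawn stereocentre is S7. Energies, geometries and harmonic frequencies alike come from B3LYP-D3(BJ)/def2-SVP, gas phase; throughout this class one molecule becomes another; a reaction energy here is the product side's energy less the reactant side's, taken between the reactant and the product, each at its lowest located minimum. This step's reaction energy: -0.8 kcal/mol in electronic energy, -1.1 kcal/mol with zero-point energy; the correction is -0.3 kcal/mol. Zero-point energy is what vibrations hold even at absolute zero; no molecule is gained or lost here, so the correction reflects stiffer or softer vibrations, not more or fewer of them. Leaving the class aside and counting all 14,077 computed steps in which one molecule becomes another, none larger than 26 non-hydrogen atoms, around a median of 0.0 kcal/mol, four in five of the corrections lie from -0.9 kcal/mol to +1.8 kcal/mol; where no class is known, nothing is added to the electronic reaction energy; keep a margin of 1.8 kcal/mol. -1.0 kcal/mol is the median correction of 89 counted steps of this one class; four in five of them lie from -1.2 kcal/mol to -0.4 kcal/mol; this step lies over that range. The finer rule puts the reaction energy with zero-point energy of a further step of the class at its electronic reaction energy less 1.0 kcal/mol, margin 0.6 kcal/mol, that range's farthest reach from its median; the margins told here describe the correction's spread, not the reaction energy's accuracy. On this step the coarser rule adds nothing: -0.8 kcal/mol against -1.1 kcal/mol computed, 0.3 kcal/mol apart, inside the coarser rule's margin of 1.8 kcal/mol. By the class's median, -0.8 kcal/mol less 1.0 kcal/mol, the estimate for this step is -1.8 kcal/mol: a gap of 0.7 kcal/mol to the computed -1.1 kcal/mol, outside the class's margin of 0.6 kcal/mol; the nearer estimate is the coarser one.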